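The forecaster thought first of a four-centre shift, in which the methoxy oxygen would swap one carbon for another inside a ring of four reacting atoms. Before retelling the rest, here is what the drawing itself shows. The reactant is `CN[CH:5]([O:1]C)[O:8][CH2:6]N`. C5 carries a methylamino group, the methoxy oxygen O1 and the bridging oxygen O8. O8 is bonded to the methylene carbon C6, and C6 carries an amino group. The products are `CN[CH:5]=[O:8]` and `C[O:1][CH2:6]N`. Between the two pictures C6-O1 forms, C6-O8 breaks, O1-C5 breaks, and C5-O8 rises to a double bond. The four atoms O1, C5, O8 and C6 make up the ring at the saddle point.

Now the forecast. The forecaster reasoned that a neutral four-membered transition state would normally be costly, but that both carbon termini here should be strongly polarised. It reasoned that the amino group on C6 could push electrons toward that carbon as its bond to O8 stretches. The forecaster pictured the methylamino group on C5 and the growing carbonyl as stabilising the negative charge that would build on the two oxygens. With the nitrogen push on C6, the forecaster expected the new bond from C6 to O1 to be still long at the saddle point. The bond from O1 to C5 was expected to be stretched somewhat less than that. For the barrier, the forecaster argued that the charge separation would be compensated by both amino groups and by the drive toward an amide, and that the missing solvent should keep the cost up. The bonding pattern was expected to lie in the middle between the two sides, and so the forecaster guessed a central transition state.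

Next, the geometry. At the saddle point the calculation gives C6-O1 at 2.46 Å and C6-O8 at 2.48 Å and O1-C5 at 1.54 Å at the transition state. Setting the two contacts of C6 side by side, C6-O1 at the transition state, 2.46 Å, and C6-O8, 2.48 Å, are about the same.

A note for myself on definitions: the charges are IAO charges and the bond orders are of Wiberg's kind, in the IAO basis, at B3LYP-D3(BJ)/def2-SVP on the data set's geometries. Around the ring the calculation gives C6-O1 with a bond order of 0.12 at the transition state, C6-O8 with a bond order of 0.17 and O1-C5 with a bond order of 0.74. The bond that turns into the carbonyl comes out as C5-O8 with a bond order of 1.30. On how far each has come: C6-O8 stands at 81% of its change in bond order, and C6-O1 stands at 12% of its change in bond order. For the third bond, O1-C5 stands at 23% of its change in bond order. As an average, the three forming and breaking bonds have made 39% of their change in bond order on average. The charges from the calculation show C6 with a charge of 0.02 e, O8 with a charge of -0.69 e and O1 with a charge of -0.46 e.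

The energies need their convention stated once: energies are given in electronic energy at B3LYP-D3/TZVP in the gas phase, unless something else is named, and a barrier is counted from the reactant as the data set optimised it on its own. The energies are the RGD1 data set's own, at B3LYP-D3/TZVP; the set assigned the saddle point to this reaction with a trained classifier and reports no path followed from it at a DFT level; bond orders and charges are ours, at B3LYP-D3(BJ)/def2-SVP on the data set's geometries. For the forward step the calculation gives a 44.6 kcal/mol barrier in electronic energy at B3LYP-D3/TZVP in the gas phase (above the reactant as the data set optimised it on its own). Between the two sides it gives a reaction energy of -3.9 kcal/mol in electronic energy at B3LYP-D3/TZVP in the gas phase (between the molecules of the two sides, each as the data set optimised it on its own). For the way back it gives a reverse barrier of 48.5 kcal/mol in electronic energy at B3LYP-D3/TZVP in the gas phase (above the separate products, each as the data set optimised it on its own).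

The verdicts, item by item. On the height: the blind forecast of 33.0 kcal/mol for the barrier in electronic energy at B3LYP-D3/TZVP in the gas phase (above the reactant as the data set optimised it on its own) came out 11.6 kcal/mol too low. On the new bond: the blind forecast of 2.05 Å for C6-O1 at the transition state came out 0.41 Å too short. On the bond from the methoxy oxygen to C5: the forecast of 1.85 Å for O1-C5 came out 0.31 Å too long. On the position of the saddle point: the blind forecast that the transition state would be central does not hold: the saddle point is early.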